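`COc1ccc([C:8](=O)[O:4]/[CH:2]=[CH:6]\[C:3](C)=[O:1])cc1>>COc1ccc([C:8](=O)[O:1]/[C:3](C)=[CH:6]\[CH:2]=[O:4])cc1`

`CC(=O)c1ccc([C:8](=O)[O:4]/[CH:2]=[CH:6]\[C:3](C)=[O:1])cc1>>CC(=O)c1ccc([C:8](=O)[O:1]/[C:3](C)=[CH:6]\[CH:2]=[O:4])cc1`

Read from left to right, both reactions drawn here are of one class: each is a 1,5-shift of an acyl group between the two oxygens of an enol ester of a 1,3-dicarbonyl compound.

The single change between the two structures is the group on C8: the 4-methoxyphenyl member bears a benzene ring with a methoxy group, and the 4-acetylphenyl member bears a benzene ring with an acetyl group. In each, the ring is attached directly to C8, an atom that gains one bond and loses another, and the methoxy or acetyl group stands further off, on the ring carbon opposite the one bonded to C8. Each reactant is an enol ester. C8 is its ester carbonyl carbon, and the single-bonded ester oxygen O4 sits on C2. C2 carries one hydrogen and is double-bonded to C6, and C6 is joined to C3, the carbonyl carbon of a methyl ketone whose oxygen is O1. In both reactions, O1-C8 forms and O4-C8 breaks, which moves the acyl group from O4 to O1. Along the chain between the two oxygens, O1-C3 drops to a single bond, C3-C6 rises to a double bond, C6-C2 drops to a single bond and C2-O4 rises to a double bond. Each product is an isomer of its reactant and again an enol ester: the ester oxygen O1 now sits on C3, which keeps its methyl group, and C2 is an aldehyde carbon with O4 as its carbonyl oxygen.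

Electronic energy and the gas phase apply to every barrier here; a barrier means, for both members, the height above the reactant at its lowest located minimum; a gap is called only where it is larger than 1.0 kcal/mol; the geometries come from B3LYP-D3(BJ)/def2-SVP for both levels. The 4-methoxyphenyl member's barrier stands at 22.4 kcal/mol and the 4-acetylphenyl member's at 20.7 kcal/mol at B3LYP/def2-SVP; the gap is 1.7 kcal/mol, and the lower barrier is the 4-acetylphenyl member's. At B3LYP-D3(BJ)/def2-SVP the calculation gives 20.4 kcal/mol for the 4-methoxyphenyl member and 18.9 kcal/mol for the 4-acetylphenyl member; the gap is 1.5 kcal/mol, and the lower barrier is the 4-acetylphenyl member's. The change from B3LYP/def2-SVP to B3LYP-D3(BJ)/def2-SVP moves the 4-methoxyphenyl member's barrier by -2.0 kcal/mol and the 4-acetylphenyl member's by -1.8 kcal/mol: the gap (the 4-acetylphenyl member's barrier less the 4-methoxyphenyl member's) goes from -1.7 kcal/mol to -1.5 kcal/mol and so moves by 0.2 kcal/mol. Across 311 counted pairs of 235 reactions in this class, the sizes of the moves have these medians: 0.6 kcal/mol for a barrier, 0.2 kcal/mol for a gap; for eight of ten gaps the move is 1.0 kcal/mol or less; among the 179 pairs with a called gap at B3LYP/def2-SVP the order is the same at B3LYP-D3(BJ)/def2-SVP for 159, the other way round for none and too close to call for 20; this pair is among those counted. When a further pair of the class is taken up, what the gap is at B3LYP/def2-SVP serves as the estimate at B3LYP-D3(BJ)/def2-SVP, and eight of ten stay within 1.0 kcal/mol of that; against a gap's 0.2 kcal/mol, a barrier's own median move is 0.6 kcal/mol: twice as much or more; none of these numbers says how accurate either level is. This pair's gap moves by 0.2 kcal/mol, within the allowance of 1.0 kcal/mol; the 4-acetylphenyl member has the lower barrier at B3LYP/def2-SVP and at B3LYP-D3(BJ)/def2-SVP alike: the order holds.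

How often such an estimate holds was counted on some computed cases of the class; for further cases it may hold less often.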